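What has to be made and broken, bond by bond, when this reaction is read from left to right: `C[S@:9](=[O:8])[S:1][CH2:3]c1ccc(C(F)(F)F)cc1>>C[S:9][OH:8].FC(F)(F)c1ccc([CH:3]=[S:1])cc1`?

Let us begin with the labels. H3-O8 is the bond that forms, and H3-C3 and S1-S9 are the two that break.

As drawn, from left to right, this step is a syn elimination of a thiosulfinate over five centres, giving a thiocarbonyl compound and a sulfenic acid.

Now take each molecule in turn. The reactant, `C[S@:9](=[O:8])[S:1][CH2:3]c1ccc(C(F)(F)F)cc1`, has two sulfur atoms bonded to each other, S1 and S9. S9 carries a methyl group and O8, the latter drawn with a double bond, and S9 is drawn as a stereocentre. S1 has C3 as its other partner. C3 is a methylene carbon: it carries H3, a second hydrogen and a benzene ring, and that ring bears a trifluoromethyl group para to C3. No atom in the drawing has a formal charge.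

The reacting atoms are H3, C3, S1, S9 and O8, and at the transition state they form a ring of five atoms. H3 passes from C3 to O8. The loss of S1-S9 divides the reactant into two molecules. C3-S1 rises to a double bond, and S9-O8 drops to a single bond.

On the product side, the molecule holding S9 is the sulfenic acid, `C[S:9][OH:8]`: the methyl group on S9, S9 singly bonded to O8, and the former H3 on O8. S9 bears no stereo mark here. The other molecule is the thiocarbonyl compound, `FC(F)(F)c1ccc([CH:3]=[S:1])cc1`: C3 carries one hydrogen and the ring with its trifluoromethyl group, and S1 is a terminal atom, joined to C3 by the double bond.

A reaction energy is the difference between the separate, relaxed molecules of the two sides; the comparison is of electronic energies in the gas phase; the geometries come from B3LYP-D3(BJ)/def2-SVP and stay the same at both levels.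

At B3LYP-D3(BJ)/def2-SVP this step's reaction energy is 14.0 kcal/mol; at ωB97M-V/def2-TZVP it is 19.9 kcal/mol, a shift of +5.9 kcal/mol.

Within the class, over 83 counted steps, the shift has its median at +4.9 kcal/mol; +2.8 kcal/mol to +6.3 kcal/mol holds eight of ten; this step, one of those counted, lies inside that span.

As to a further step of the class, the reaction energy at ωB97M-V/def2-TZVP is estimated as the one at B3LYP-D3(BJ)/def2-SVP plus 4.9 kcal/mol, give or take 2.1 kcal/mol (how far the span above reaches from its median); that margin is on the change of level alone.

Applied to this step, the rule turns 14.0 kcal/mol into 18.9 kcal/mol (plus 4.9 kcal/mol), against 19.9 kcal/mol at ωB97M-V/def2-TZVP; the difference, 1.0 kcal/mol, is inside the margin.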